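`N#CC[C@H:3]1[CH2:8][C:6](C(F)(F)F)=[N:4]1>>N#CC/[CH:3]=[N:4]/[C:6](C(F)(F)F)=[CH2:8]`

`CCC(=O)[C@H:3]1[CH2:8][C:6](C(F)(F)F)=[N:4]1>>CCC(=O)/[CH:3]=[N:4]/[C:6](C(F)(F)F)=[CH2:8]`

The two reactions shown share their class: either one, taken from left to right as drawn, is a four-electron ring opening of a 1-azetine.

The single change between the two structures is the group on C3: cyanomethyl in the cyanomethyl member, propanoyl in the propanoyl member. On the left-hand side of each reaction stands a four-membered ring containing one nitrogen atom. Its ring atoms run C3, C8, C6, N4 and back to C3, with a double bond between C6 and N4. On the right-hand side of each reaction stands an open chain, in which C3 is joined to N4, N4 to C6 and C6 to C8. The bond changes are the same for both members. C8-C3 breaks, and the ring is gone. N4-C3 rises to a double bond, and C8-C6 rises to a double bond. C6-N4 drops to a single bond. The changed group is bonded directly to C3, an atom whose bonds change, on both sides of each reaction. The atom of the group that is bonded to C3 is a methylene carbon bearing the cyano group in the cyanomethyl member, and a carbonyl carbon bearing an ethyl group in the propanoyl member.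

The same structures, those optimised at B3LYP-D3(BJ)/def2-SVP, are used at both levels; the four reaction energies are electronic energies, computed for the gas phase; reaction energies are ranked with their signs, the more negative being the lower, and not ranked at 1.0 kcal/mol or less apart; both reaction energies are defined alike: the difference between the reactant and the product, each at its lowest located minimum, with the left-hand side subtracted.

At B3LYP/def2-SVP the cyanomethyl member shows a reaction energy of -7.5 kcal/mol, the propanoyl member one of -9.9 kcal/mol; the difference comes to 2.4 kcal/mol, and the lower value belongs to the propanoyl member.

At B3LYP-D3(BJ)/def2-SVP, -7.3 kcal/mol is computed as the reaction energy of the cyanomethyl member, -10.0 kcal/mol as that of the propanoyl member; the propanoyl member's reaction energy is the lower of the two, by 2.7 kcal/mol.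

The difference, the propanoyl member's reaction energy less the cyanomethyl member's, is what a formal exchange would cost or give: the propanoyl member's reaction forwards together with the cyanomethyl member's backwards.

Between B3LYP/def2-SVP and B3LYP-D3(BJ)/def2-SVP the shifts in reaction energy are +0.2 kcal/mol for the cyanomethyl member, -0.1 kcal/mol for the propanoyl member; with its sign, the difference is -2.4 kcal/mol before and -2.7 kcal/mol after the change, 0.3 kcal/mol apart.

From 336 reactions of this class 399 pairs were formed and counted: one reaction energy shifts by 1.0 kcal/mol and a pair's difference by 0.3 kcal/mol (median sizes); in eight pairs out of ten the difference changes by 0.7 kcal/mol at most; of 312 pairs with a lower member at B3LYP/def2-SVP, that member is still the lower at B3LYP-D3(BJ)/def2-SVP in 297, the other one in 1, and the call is too close in 14; that count includes this pair.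

Given a further pair from this class, carry the difference at B3LYP/def2-SVP over unchanged; eight times out of ten the difference at B3LYP-D3(BJ)/def2-SVP lies within 0.7 kcal/mol of that; of the 312 ranked pairs the ranking survives in 297; single reaction energies are shifted at least twice as much, 1.0 kcal/mol against 0.3 kcal/mol in the median; the counts compare one setting with the other and give no verdict on either level.

For this pair the rule is off by 0.3 kcal/mol, a miss within the 0.7 kcal/mol that covers eight pairs in ten; and the propanoyl member keeps the lower reaction energy from B3LYP/def2-SVP to B3LYP-D3(BJ)/def2-SVP.

How often such an estimate holds was counted on some computed cases of the class; for further cases it may hold less often.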